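`CC[C@@H:3](C)[CH2:1][O:2][CH:9]=[O:8]`

Both esters are formates, and both carry their formyl group on O2. The reaction is drawn for the 2-methylbutyl member as `CC[C@@H:3](C)[CH2:1][O:2][CH:9]=[O:8]>>CC[C:3](C)=[CH2:1].[O:2]=[CH:9][OH:8]`. The 2-methoxypropyl member starts from `CO[C@@H:3](C)[CH2:1][O:2][CH:9]=[O:8]`. In both, O2 sits on the methylene carbon C1, and C1 is joined to C3, which carries one hydrogen, H3, and a methyl group. The fourth group on C3 is the one that differs: an ethyl group in the 2-methylbutyl member, a methoxy group in the 2-methoxypropyl member.

Three bonds are drawn as forming or breaking in each member. H3 moves from C3 to the carbonyl oxygen O8: the H3-O8 bond forms and the H3-C3 bond breaks. The C1-O2 bond breaks, C3-C1 and O2-C9 rise to double bonds, and C9-O8 drops to a single bond. The reacting atoms form a ring of six atoms at the transition state. The products are formic acid, `O=CO`, with `[CH2:1]=[C:3](C)CC` from one member and `[CH2:1]=[C:3](C)OC` from the other. The varied group thus sits directly on a reacting atom, C3.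

What should a methoxy group do there? The forecaster pictured a transition state with a partial positive charge on C1. It reasoned that the growing double bond would relay help from C3 to that charge. An ethyl group should give only weak help. The forecaster expected the lone pair of the methoxy oxygen to donate into the growing double bond. The same donation should stabilise the product, and the forecaster assumed that this would bring the barrier down. It argued that the methoxy group would also weaken the H3-C3 bond. The forecaster judged these effects to outweigh the inductive withdrawal of the oxygen. The forecaster concluded that the 2-methoxypropyl member would have the lower barrier, and it guessed a figure for the gap.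

Unless the sentence names something else, read every energy as electronic energy at ωB97M-V/def2-TZVP on geometries from B3LYP-D3(BJ)/def2-SVP in the gas phase and every barrier as measured from the reactant at its lowest located minimum. The blind forecast that the 2-methoxypropyl member would have the lower barrier does not hold: the barrier in electronic energy above the reactant at its lowest located minimum at ωB97M-V/def2-TZVP//B3LYP-D3(BJ)/def2-SVP in the gas phase for the 2-methoxypropyl member, 57.1 kcal/mol, is higher than that for the 2-methylbutyl member, 54.3 kcal/mol. On the size of the gap, the blind forecast of 3.0 kcal/mol for the gap by which the 2-methoxypropyl member would lie below the other, both barriers taken in electronic energy above the reactant at its lowest located minimum at ωB97M-V/def2-TZVP//B3LYP-D3(BJ)/def2-SVP in the gas phase, came out 5.8 kcal/mol too large. In the calculation, the barrier in electronic energy above the reactant at its lowest located minimum at ωB97M-V/def2-TZVP//B3LYP-D3(BJ)/def2-SVP in the gas phase of the 2-methoxypropyl member lies 2.8 kcal/mol above that of the 2-methylbutyl member.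

What do the two transition states look like? By bond order is meant the Wiberg bond order in the IAO basis, by charge the IAO charge, at B3LYP-D3(BJ)/def2-SVP. The first question concerns the three forming and breaking bonds and the atoms at their ends. The two members are about the same in the mean share of their change in bond order that the three forming and breaking bonds have made, the charge on H3, the charge on C1, the charge on O2, the charge on O8 and the synchronicity, all at the transition state. The transition state is central in both members.

Where does the step end? Each member ends as two separate molecules. The reaction energy in electronic energy between the separate, relaxed molecules of the two sides at ωB97M-V/def2-TZVP//B3LYP-D3(BJ)/def2-SVP in the gas phase for the 2-methoxypropyl member, 10.3 kcal/mol, is lower than that for the 2-methylbutyl member, 15.2 kcal/mol.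

The method used for the geometries has barriers of its own for this pair. The barrier in electronic energy above the reactant at its lowest located minimum at B3LYP-D3(BJ)/def2-SVP in the gas phase for the 2-methylbutyl member, 49.8 kcal/mol, is lower than that for the 2-methoxypropyl member, 53.0 kcal/mol.

One atom remains: C3, the carbon that bears the changed group. The charge on C3 at the transition state of the 2-methylbutyl member, -0.15 e, is more negative than that at the transition state of the 2-methoxypropyl member, 0.04 e.

Does the charge on C3 at the transition state go along with the barrier here?

In this pair the lower barrier in electronic energy above the reactant at its lowest located minimum at ωB97M-V/def2-TZVP//B3LYP-D3(BJ)/def2-SVP in the gas phase goes with the more negative charge on C3 at the transition state.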